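Question: how does the reaction `C/[CH:7]=[CH:2]/[CH2:9][CH2:5]/[CH:6]=[CH:3]/c1ccco1>>C[C@@H:7]([CH:2]=[CH2:9])[C@@H:3](c1ccco1)[CH:6]=[CH2:5]` run, and how high is the barrier of this step?

One bond has to be made and one has to be broken: C7-C3 forms, C9-C5 breaks. Read along the chain of the reactant, C7 carries the methyl group and is double-bonded to C2; C2 is attached to the methylene C9, C9 to the methylene C5, C5 to C6, and C6 is double-bonded to C3, which carries the furan ring at the ring carbon next to its oxygen. Both double bonds are drawn trans. The reacting part is thus a string of six carbons with a double bond at each end and the single bond C9-C5 at its centre, the skeleton of a Cope rearrangement.

Joining the two ends of the string and cutting its centre leaves the double bonds out of place, so they move inward by one position. C2-C9 rises to a double bond. C5-C6 rises to a double bond. C7-C2 drops to a single bond, and C6-C3 drops to a single bond. These six changes belong to the same step, and no bond of the furan ring is among them.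

The product is `[CH2:5]=[CH:6][C@H:3](c1ccco1)[C@@H:7](C)[CH:2]=[CH2:9]`. In it C7 bears the methyl group, a hydrogen and the vinyl group made of C2 and C9; C3 bears the furan ring, a hydrogen and the vinyl group made of C6 and C5. C9 and C5, the former methylene links, are now terminal methylene ends, and C7 and C3, adjacent through the new bond, are stereocentres as drawn.

At the transition state the reacting atoms form a ring of six atoms, and its shape is a chair. What remains is the height of that saddle point.

Energies are electronic, at B3LYP-D3(BJ)/def2-SVP; the barrier is counted from the minimum at the reactant end of the path; each number in a solvent rests on single points at the gas-phase geometries and is set against the gas phase; 0.5 kcal/mol or less counts as about the same. For this chair transition state the calculation finds a barrier of 34.2 kcal/mol in the gas phase. For acetonitrile, the conductor-like model raises the barrier by 0.5 kcal/mol; SMD raises it by 1.5 kcal/mol: the first counts as about the same as in the gas phase. For toluene, the conductor-like model raises the barrier by 0.3 kcal/mol; SMD raises it by 1.5 kcal/mol: the first counts as about the same as in the gas phase. Between the two solvents in the conductor-like model the barrier differs by 0.2 kcal/mol, which counts as about the same. The charges are IAO charges. The labelled atoms are the chain carbons C7, C2, C9, C5, C6 and C3 as drawn: C7-C3 forms, C9-C5 breaks, C2-C9 and C5-C6 rise to double bonds, and C7-C2 and C6-C3 drop to single bonds. At the transition state the labelled atoms bear about as much charge, signs aside, as at the reactant end of the path. In every 100 steps computed alike whose labelled atoms bear about as much charge, signs aside, at the transition state, acetonitrile in the conductor-like model lowers the barrier in 54, raises it in 13 and leaves it about the same in 33: this step belongs to the 33 with about the same barrier; in SMD acetonitrile raises this step's barrier.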